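Seeing `C/C(O)=C(/C)NC=O` beside `[H]/N=C(\C)C(C)(O)C=O`, the forecaster thought at once of a shift of the formyl group from nitrogen to carbon. The labelled reaction is `C/[C:9](O)=[C:1](/C)[NH:6][CH:5]=O>>[H]/[N:6]=[C:1](\C)[C:9](C)(O)[CH:5]=O`. In the reactant the formyl carbon C5 is bonded to N6, N6 is bonded to C1, and C1 is joined by a double bond to C9, which carries a hydroxyl group and a methyl group. In the product C5 sits on C9, now a carbon with four substituents other than hydrogen, and N6 keeps its hydrogen as part of an imine. The bond C9-C5 forms and the bond N6-C5 breaks. The bond N6-C1 rises to a double bond, and the bond C9-C1 drops to a single bond. Only C1 lies between the two ends of the migration, so the reacting atoms C5, N6, C1 and C9 close a ring of four atoms at the transition state.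

The forecaster reasoned that the formyl carbon would have to be pyramidalised and bonded in part to both ends at once. It reasoned that these two ends are rigidly tied to each other through one atom, and that orbital overlap in such a tight arrangement should be poor. The hydroxyl group was thought to help the attack of the far carbon on the formyl carbon. The forecaster argued that the nitrogen would have to give up its conjugation with the formyl group on the way. From all this a costly migration was expected. The forecaster assumed that the two sides would lie close in energy. It therefore pictured both partial bonds as stretched to a like degree, and the saddle point was expected to be central.

The geometry comes first. The optimised saddle point has a C9-C5 distance of 2.00 Å at the transition state, against a C9-C5 distance of 1.53 Å at the product end of the path. The blind forecast of 2.05 Å for C9-C5 at the transition state was 0.05 Å too long, which counts as a hit. The bond to nitrogen starts from an N6-C5 distance of 1.37 Å at the reactant end of the path and reaches an N6-C5 distance of 1.51 Å at the transition state. As to that second length, the forecast of 1.85 Å for N6-C5 was 0.34 Å too long.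

How far each bond has come is a matter of bond orders. For these, the bond orders are of Wiberg's kind, in the IAO basis and the charges are IAO charges, at B3LYP-D3(BJ)/def2-SVP. The new contact carries a bond order of 0.41 for C9-C5 at the transition state, and the old one retains a bond order of 0.88 for N6-C5. Expressed as progress, C9-C5 has made 43% of its change in bond order, while N6-C5 has made 28% of its change in bond order. Within the ring of four the flanking bonds show a bond order of 1.40 for N6-C1 and a bond order of 1.20 for C9-C1. For the pair, the two forming and breaking bonds have made 36% of their change in bond order on average. On the place of the saddle point along the path, the blind forecast that the transition state would be central does not hold: the saddle point is early.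

The energies remain. By convention, what follows is electronic energy at ωB97M-V/def2-TZVP on geometries from B3LYP-D3(BJ)/def2-SVP in the gas phase wherever nothing else is named, with each barrier counted from the minimum at the reactant end of the path. The two ends of the path are separated by a reaction energy in electronic energy between the minima at the two ends of the path at ωB97M-V/def2-TZVP//B3LYP-D3(BJ)/def2-SVP in the gas phase that comes to 6.6 kcal/mol. At this level the two sides lie further apart in energy than the forecaster had assumed. Across the three functionals, with the saddle point and the minima on both sides kept as optimised at B3LYP-D3(BJ)/def2-SVP, the barrier in electronic energy above the minimum at the reactant end of the path in the gas phase comes to 60.7 kcal/mol at B3LYP-D3(BJ)/def2-SVP, 62.6 kcal/mol at M06-2X/def2-TZVP and 61.0 kcal/mol at ωB97M-V/def2-TZVP. The blind forecast of 44.0 kcal/mol for the barrier in electronic energy above the minimum at the reactant end of the path at ωB97M-V/def2-TZVP//B3LYP-D3(BJ)/def2-SVP in the gas phase was 17.0 kcal/mol too low.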